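What does this bridged adduct lose, which bonds change, and how much does its barrier depend on the way it is computed?

Start at the reacting atoms of `CC1=[CH:8][C@@H:3]2[N:5]=[N:10][C@@:1]1(C)[N:6]=[N:9]2>>Cc1[c:1](C)[n:10][n:5][cH:3][cH:8]1.[N:9]#[N:6]`: C1 carries a methyl group and stands next to the alkene carbon that carries the second methyl group, while C3 carries a hydrogen and stands next to C8, which carries a hydrogen too. The step drawn here, read from left to right, is a retro-Diels-Alder loss of dinitrogen from the bicyclic adduct of an azine and an alkyne. C1 and C3 are the two bridgeheads of the bicycle, and three bridges of two atoms each join them: N6 with N9, N10 with N5, and C8 with its methyl-bearing partner. Each bridge is drawn with a double bond. The bridge of N6 and N9 leaves: C1-N6 breaks, N9-C3 breaks, and N6-N9, drawn double in the adduct, rises to the triple bond of dinitrogen. The ring left behind is a pyridazine, with its two methyl groups on neighbouring carbons. In that ring, C1-N10, C3-N5 and C3-C8 gain double-bond character, while N5-N10 gives up its drawn double bond. C1 and C3 each now have three neighbours in place of four.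

Both barriers are electronic energies in the gas phase, counted from the reactant at its lowest located minimum, on geometries from B3LYP-D3(BJ)/def2-SVP. Between B3LYP-D3(BJ)/def2-SVP and B3LYP-D3(BJ)/def2-TZVP this step's barrier moves by -0.4 kcal/mol: from 1.0 kcal/mol to 0.6 kcal/mol. Computed alike, 54 steps of its class show a median move of -0.5 kcal/mol; eight of ten moves range from -0.6 kcal/mol to -0.4 kcal/mol: this step lies at the upper edge of that span. What carries over to a next step computed alike is the barrier at B3LYP-D3(BJ)/def2-SVP plus the class's median, with an allowance of 0.1 kcal/mol, as an estimate of the barrier at B3LYP-D3(BJ)/def2-TZVP: eight of ten or more of the steps counted came within the allowance. Before anything is added, this step's two barriers stand 0.4 kcal/mol apart; the sum comes to 0.5 kcal/mol with the median, 0.1 kcal/mol away: within the allowance. This step belongs to the 54 steps counted.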